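Exam question: which bonds change in the step `C[c:8]1[c:7](O)[cH:3][nH][c:9]1N>>C[C:8]1=[C:7](O)[CH:3]2N[C:9]12N`, and what is its barrier?

On the pyrrole ring of the reactant, the methyl group sits on C8, the hydroxyl group on C7 and the amino group on C9, while C3 carries one hydrogen. The ring nitrogen bears a hydrogen as well and stands between C3 and C9. The steps of one class all share one pattern of changing bonds between the same elements; in this step a carbon-carbon bond forms, an aromatic carbon-carbon bond becomes a double bond, two aromatic carbon-carbon bonds become single bonds and two aromatic carbon-nitrogen bonds become single bonds; the members are steps that start from one molecule, taken from two public data sets and computed anew. The class takes in which changing bonds share an atom and leaves out all else in a structure; in size the members go up to 9 non-hydrogen atoms.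

The reactant is one five-membered ring of four carbons and one nitrogen. C3 and C9 share no bond in it. C9-C3 forms, a new carbon-carbon bond across the ring. C7-C3 drops to a single bond, C9-C8 drops to a single bond, and C7-C8 rises to a double bond. The product has two new rings that share C9-C3: a three-membered ring of C3, C9 and the nitrogen, and a four-membered ring of C3, C7, C8 and C9. In it C3 bears a hydrogen and C9 the amino group, each bonded to the ring nitrogen and to two carbons, while C7 with its hydroxyl group and C8 with its methyl group are the two ends of the double bond.

The two barriers told here count from the minimum at the reactant end of the path; in this class one molecule passes through the saddle point; all at B3LYP-D3(BJ)/def2-SVP, geometries and harmonic frequencies too, as an ideal gas at 298.15 K and 1 atm. To the electronic barrier are added the changes in zero-point energy and thermal enthalpy and the entropy term, which is minus the temperature times the change in entropy. This step's barrier: 86.7 kcal/mol in electronic energy, 85.2 kcal/mol in free energy; the correction is -1.5 kcal/mol. 58 of this class's steps give a median correction of -1.8 kcal/mol; their middle four fifths span -2.8 kcal/mol to -0.9 kcal/mol; the step told here lies inside that range. The rule to carry over: electronic barrier less 1.8 kcal/mol gives the barrier in free energy, within 1.0 kcal/mol for at least four in five counted steps. The rule's answer for this step is 84.9 kcal/mol, the calculated barrier 85.2 kcal/mol; they part by 0.3 kcal/mol: inside the margin.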